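What share of its bond changes has the step `C[SiH:6](C)[CH2:4][C:9](c1ccc(Cl)cc1)=[O:3]>>C[SiH:6](C)[O:3][C:9](c1ccc(Cl)cc1)=[CH2:4]` reached at its saddle point, and where does that place it among steps of its kind?

The bond to be made is Si6-O3, and the bond to be broken is Si6-C4. The step drawn here, read from left to right, is a 1,3-shift of a silyl group from carbon to oxygen.

The reactant, `C[SiH:6](C)[CH2:4][C:9](=[O:3])c1ccc(Cl)cc1`, is a ketone. Its carbonyl carbon C9 is double-bonded to O3 and carries two further groups: a para-chlorophenyl ring and the methylene carbon C4. C4 holds two hydrogens and is bonded on its other side to Si6. Si6 is the silicon of a dimethylsilyl group: it bears two methyl groups and one hydrogen, and its fourth bond goes to C4. The product, `[CH2:4]=[C:9]([O:3][SiH:6](C)C)c1ccc(Cl)cc1`, is a silyl enol ether. There Si6 is bonded to O3, O3 is bonded to C9, and C4 is a methylene end double-bonded to C9.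

Set side by side, the two structures give the account of the step. The atoms C4, C9 and O3 form a chain on both sides of the arrow, and Si6 moves from one end of that chain to the other. Si6 carries the same three other substituents on both sides: the two methyl groups and its hydrogen. In the same step, C4-C9 rises to a double bond and C9-O3 drops to a single bond. C4 has two hydrogens in both structures, and these are its only substituents besides the atoms of the reacting chain. O3 has no substituent of its own beyond the bonds already named. C9, the middle atom of the chain, bears the aromatic ring on both sides, with the chlorine at the ring position opposite C9. The reacting atoms are therefore flanked by a silicon bearing two methyl groups and a hydrogen at one end and by an aryl-bearing carbon in the middle. One neutral molecule goes in and one neutral molecule comes out, and the two are isomers.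

At B3LYP-D3(BJ)/def2-SVP in the gas phase: electronic energies, counted from the minimum at the reactant end of the path; a bond's progress is the share made of its change in Wiberg bond order between the path's two ends. This step's barrier is 30.9 kcal/mol and its reaction energy -7.2 kcal/mol. At the saddle point Si6-O3 measures 1.96 Å (bond order 0.43) and Si6-C4 measures 2.25 Å (bond order 0.40). The 171 steps of its class, computed alike, have a median of 54% for how far the two forming and breaking bonds have come at the saddle point, and eight of ten lie between 52% and 55%; here it is 55% on the mean: this step lies at the upper edge of that span, within a point of its end. Cut in two at their median reaction energy, -7.8 kcal/mol, these steps part so: the more downhill half has its saddle points at a median of 53%, the other half at 55%: in this class the bonds have come less far at the saddle points of the more downhill steps; this step is of the less downhill half. Three classes, computed alike and ordered by their median reaction energies, each with that median and, behind it, the median of how far the bonds have come at its saddle points: 92 steps of the kind a hydroboration of an alkyne by a free monomeric borane, boron and hydrogen adding to one side over four centres: -48.9 kcal/mol, 28%; 144 steps of the kind a Chapman rearrangement: -18.8 kcal/mol, 46%; this step's own class, 171 steps: -7.8 kcal/mol, 54%. On a next step of this step's class allow for 2 points to either side of the class's median: eight of ten or more of its steps lie within that; less far the more downhill that next step is.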